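`Br[C:6]#[N+:3][O-:8].O=C1C=CC(=O)[CH:4]=[C:7]1F`

Five atoms make up the ring in which the bonds change: C6, N3 and O8 from one molecule, C7 and C4 from the other. The three-atom chain belongs to `Br[C:6]#[N+:3][O-:8]`. Bromine sits on C6, a triple bond joins C6 to N3, and O8 is attached to N3. N3 has a formal plus charge and O8 a formal minus charge. Bromine is the one substituent on this chain.

The partner is `O=C1C=CC(=O)[CH:4]=[C:7]1F`, a benzoquinone with one fluorine. Its ring has six members: two carbonyl carbons opposite each other, linked by two carbon-carbon double bonds. C7 and C4 are the ends of one of those double bonds. C7 carries the fluorine and is bonded to one carbonyl carbon. C4 carries a hydrogen and is bonded to the other carbonyl carbon. The second double bond of the quinone lies between two ring carbons with one hydrogen each, and it is the same in the drawn product.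

In one step, the new bond C6-C7 forms and the new bond O8-C4 forms, C6-N3 drops to a double bond, and C7-C4 drops to a single bond. The product is `O=C1C=CC(=O)[C@@H:4]2[O:8][N:3]=[C:6](Br)[C@:7]12F`, with no formal charges left. It has two fused rings: the quinone-derived six-membered ring and a new isoxazoline ring, which share C7 and C4. Going around the new ring, C4 is attached to O8, O8 to N3, N3 to C6, and C6 to C7. Bromine stays on C6, now a ring carbon. Fluorine stays on C7, whose four neighbours are now C6, C4, a carbonyl carbon and fluorine. C4 keeps its hydrogen and now also carries O8. Both carbonyl groups remain, one next to C7 and one next to C4.

As drawn, this reaction is a 1,3-dipolar cycloaddition of a nitrile oxide to an alkene; a card of that class is counted over 54 such reactions that we have computed ourselves, each with a path that joins its two ends; all of them pair a nitrile oxide with a doubly activated cyclic alkene. At ωB97M-V/def2-TZVP//B3LYP-D3(BJ)/def2-SVP in the gas phase, all energies are electronic; a barrier counts from the separated molecules. The card's barriers have a median of 7.4 kcal/mol; eight of ten lie between 5.1 kcal/mol and 12.6 kcal/mol. The card's test on itself: each member is left out in turn and given the median of the others; the mean absolute error is 2.3 kcal/mol, and 56% of the estimates lie within two kcal/mol. For this reaction the estimate, the median of the other members, is 7.3 kcal/mol. The barrier from the calculation itself is 11.2 kcal/mol. Among the card's barriers this one lies inside the span that holds eight of ten. The estimate came out 3.9 kcal/mol too low, a miss larger than the card's mean error of 2.3 kcal/mol. At the saddle point, C6-C7: between 2.11 Å and 2.24 Å in eight of ten of the card's reactions, 2.17 Å by the card's estimate, 2.16 Å in the calculation; O8-C4: between 2.20 Å and 2.38 Å in eight of ten of the card's reactions, 2.29 Å by the card's estimate, 2.26 Å in the calculation. Judged by how far the bond changes have come, the transition state is early.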